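`CC(=O)C1CC[C:7](=[O+:5][O-:1])CC1`

The bonds to make and break go by two labels, C7-O1 and C7-O5, in `CC(=O)C1CC[C:7](=[O+:5][O-:1])CC1>>CC(=O)C1CC[C:7]2(CC1)[O:5][O:1]2`. As drawn, from left to right, this step is a closure of a carbonyl oxide to a dioxirane.

What stands at the reacting atoms in the reactant? The reactant is built on a six-membered carbon ring, and one ring carbon bears an acetyl group. C7 is another ring carbon, and on each side two methylene groups lie between it and the carbon that bears the acetyl group. Outside the ring, C7 is double-bonded to O5. O5 carries a positive formal charge and is singly bonded to O1, a terminal oxygen with a negative formal charge.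

What is new in the product? C7-O1 forms, and C7-O5 drops to a single bond. The new ring has three members, one carbon and two oxygens, and it shares its carbon with the six-membered ring. C7 now bears two oxygens and two ring carbons, and neither oxygen carries a formal charge.

The geometries come from B3LYP-D3(BJ)/def2-SVP; the barriers, electronic energies in the gas phase, count from the reactant at its lowest located minimum. This step's barrier is 22.3 kcal/mol at M06-2X/def2-TZVP and 19.9 kcal/mol at ωB97M-V/def2-TZVP: it moves by -2.4 kcal/mol. The median move among 32 steps of its class computed alike is -2.5 kcal/mol; the middle eight tenths reach from -2.8 kcal/mol to -2.3 kcal/mol: this step lies inside that span. Take what M06-2X/def2-TZVP gives for the barrier of a next step computed alike, add the class's median, and the result estimates the ωB97M-V/def2-TZVP barrier within an allowance of 0.3 kcal/mol: in eight of ten cases or more a counted step stayed within the allowance. Left as it stands, this step's 22.3 kcal/mol at M06-2X/def2-TZVP lies 2.4 kcal/mol from its barrier at ωB97M-V/def2-TZVP; once the median is added the distance is 0.1 kcal/mol (the sum: 19.8 kcal/mol): within the allowance. The 32 steps counted include this step.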